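`F/[CH:4]=[CH:7]\[CH:1]=[CH:2]/[CH:6]=[CH2:8]`

Fluorine is the one group on this chain besides hydrogen: it sits on C4 at one end, and the other end, C8, is a plain methylene. The reaction as drawn is `F/[CH:4]=[CH:7]\[CH:1]=[CH:2]/[CH:6]=[CH2:8]>>F[C@@H:4]1[CH2:8][CH:6]=[CH:2][CH:1]=[CH:7]1`. As drawn, from left to right, this step is a 6 pi electrocyclic ring closure. The starting material is a neutral open chain of six carbons carrying three double bonds, C7-C4, C2-C1 and C8-C6, linked through the single bonds C1-C7 and C6-C2. C4 bears fluorine and one hydrogen, C7, C1, C2 and C6 bear one hydrogen each, and C8 bears two. The drawing fixes the double bonds as well: C7 and C6 stand cis across the central double bond C2-C1, and the fluorine on C4 stands cis to C1 across C7-C4. The reactant has no stereocentre.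

Reading the two sides against each other, the two chain ends have to meet. The bond C8-C4 forms, and it is the one new sigma bond of the step. Nothing breaks outright, and no atom is added or lost, so the product is an isomer of the starting material. The other five changes are changes of bond order along the chain. C7-C4 drops to a single bond, C2-C1 drops to a single bond, and C8-C6 drops to a single bond. C1-C7 rises to a double bond, and C6-C2 rises to a double bond.

The product is a six-membered ring with two double bonds linked through C2-C1. C4 is now a saturated ring carbon and a stereocentre, bearing fluorine and one hydrogen, and it is bonded to C8, now a ring methylene. Geometries from B3LYP-D3(BJ)/def2-SVP; on them electronic energies in the gas phase, barriers from the reactant at its lowest located minimum. The barrier of this step: 33.5 kcal/mol at B3LYP/def2-SVP; 31.3 kcal/mol at B3LYP-D3(BJ)/def2-SVP; the move, -2.2 kcal/mol. That move has a median of -1.5 kcal/mol in its class (171 steps computed alike) and runs from -3.3 kcal/mol to -1.0 kcal/mol in eight of ten: this step lies inside that span. A next step of this class computed alike: its barrier at B3LYP/def2-SVP plus the class's median, give or take 1.8 kcal/mol, is what to expect at B3LYP-D3(BJ)/def2-SVP: it held in eight of ten or more of these steps. Held against this step: the sum, 32.0 kcal/mol, lies 0.7 kcal/mol from the barrier at B3LYP-D3(BJ)/def2-SVP, 31.3 kcal/mol: inside the allowance.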